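`O=[S:1]1(=O)[CH2:9][CH:5]=[CH:8][C@H:4]1Oc1ccccc1>>O=[S:1]=O.c1ccc(O/[CH:4]=[CH:8]/[CH:5]=[CH2:9])cc1` and `O=[S:1]1(=O)[CH2:9][CH:5]=[CH:8][C@H:4]1c1ccc(Br)cc1>>O=[S:1]=O.Brc1ccc(/[CH:4]=[CH:8]/[CH:5]=[CH2:9])cc1`

One class holds both reactions shown: taken from left to right as drawn, either one is a cheletropic loss of sulfur dioxide from a 3-sulfolene to a diene.

Both reactions share one five-membered ring of S1, C9, C5, C8 and C4, with two oxygen atoms on S1 and a double bond between C5 and C8. This ring, with one group on C4, is the entire left-hand side of each reaction. Each right-hand side holds two separate molecules: sulfur dioxide, which consists of S1 and its two oxygen atoms, and an open chain of the four carbon atoms C4, C8, C5 and C9. The bonds C9-S1 and C4-S1 break, and the ring is gone. C9-C5 rises to a double bond, C8-C4 rises to a double bond, and C5-C8 drops to a single bond. The right-hand chain is thus a diene with its two double bonds at the two ends. The one group that is changed is the group on C4. The phenoxy member has a phenoxy group there, joined to C4 through its oxygen atom. The 4-bromophenyl member has a 4-bromophenyl group there, joined to C4 through a ring carbon, with bromine at the opposite position of that benzene ring. On both sides of each reaction, this group sits directly on C4, an atom whose bonds change: on the left C4 is bonded to S1, and on the right it is an end of the diene.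

Only the level changes; the reaction energies stay electronic and in the gas phase; right-hand side less left-hand side, taken between the separate, relaxed molecules of the two sides: that is either member's reaction energy; reactants and products keep the structures optimised at B3LYP-D3(BJ)/def2-SVP, at whichever level their energy is computed; which member has the lower, that is the more negative, reaction energy is said only for differences above 1.0 kcal/mol. At M06-2X/def2-TZVP the phenoxy member shows a reaction energy of 11.0 kcal/mol, the 4-bromophenyl member one of 12.1 kcal/mol; the phenoxy member's reaction energy is the lower of the two, by 1.1 kcal/mol. Taken at ωB97M-V/def2-TZVP, the reaction energy is 12.0 kcal/mol in the phenoxy member's case and 13.6 kcal/mol in the 4-bromophenyl member's: the phenoxy member is lower in reaction energy by 1.6 kcal/mol. The difference, the 4-bromophenyl member's reaction energy less the phenoxy member's, is what a formal exchange would cost or give: the 4-bromophenyl member's reaction forwards together with the phenoxy member's backwards. From M06-2X/def2-TZVP to ωB97M-V/def2-TZVP, +1.0 kcal/mol is the shift of the phenoxy member's reaction energy and +1.5 kcal/mol that of the 4-bromophenyl member's: the difference goes from +1.1 kcal/mol to +1.6 kcal/mol, a change of 0.5 kcal/mol. From 294 reactions of this class 438 pairs were formed and counted: one reaction energy shifts by 0.9 kcal/mol and a pair's difference by 0.2 kcal/mol (median sizes); in eight pairs out of ten the difference changes by 0.5 kcal/mol at most; ranking is possible at M06-2X/def2-TZVP for 333 pairs: at ωB97M-V/def2-TZVP the ranking comes out the same in 314, opposite in none, too close to call in 19; this pair was itself counted for the class. If a further pair from the class is to be judged, carry the difference at M06-2X/def2-TZVP over unchanged; eight times out of ten the difference at ωB97M-V/def2-TZVP lies within 0.5 kcal/mol of that; the lower member stays the lower in 314 of 333 pairs that can be ranked; single reaction energies are shifted at least twice as much, 0.9 kcal/mol against 0.2 kcal/mol in the median; whether either level is right in itself, these counts do not say. Carried over unchanged, this pair's difference would be off by 0.5 kcal/mol, within the 0.5 kcal/mol allowed; the ranking is the same both times: the phenoxy member lies lower at M06-2X/def2-TZVP and at ωB97M-V/def2-TZVP.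

How often such an estimate holds was counted on some computed cases of the class; for further cases it may hold less often.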